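I take the step as drawn: `FC(F)(F)CO[C@@](c1c(CCCCCCC)[nH]c2ccccc2c1=O)([O-:8])[NH2+:9]CCC.c1ccc[c:5](=[O:2])[nH:7]1>>C(CCCCCc1[nH]c2c(cccc2)c(c1[C@@]([OH:8])(OCC(F)(F)F)[NH:9]CCC)=O)C.c1cc[c:5]([OH:2])[n:7]c1`.

The forecaster pictured the pyridone as a two-handed shuttle across the charged adduct. It reasoned that N7 would hand H7 to O8. It reasoned that O2 would take H9 from N9 in the same act. The forecaster judged the charge-separated reactant to be poorly stabilised in the gas phase. It argued that only weak contacts to the pyridone would keep that reactant a minimum. It pictured a shallow well. Proton motion would be nearly free once the partners were aligned. From that well the forecaster inferred its barrier.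

The forecaster reasoned that the basic alkoxide O8 would pull H7 off N7 first. It expected the pyridone oxygen to become more basic as a result. That oxygen should then draw H9 from N9. The forecaster concluded that N9-H9 would be only somewhat stretched at the saddle point. It expected H9-O2 to be a short and strong contact there.

Now I check the drawing myself. In the substrate, O8 carries a negative charge and N9 a positive one. Both stand on one carbon. That carbon also bears the trifluoroethoxy group and a ring carbon. N9 carries H9 and a propyl group. In the pyridone, N7 carries H7 and O2 is double-bonded to C5. As drawn, O8-H7 and H9-O2 form. N9-H9 and N7-H7 break. O2-C5 becomes a single bond. I commit to that reading and turn to the calculation.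

The drawing shows a proton relay by way of 2-pyridone which converts a zwitterionic tetrahedral adduct into the neutral form.

The neural network potential OrbMol v2 provided energies and coordinates.

Counting starts at the path's first minimum, in gas-phase electronic energy; in that minimum the molecules lie together as one complex.

Energies come next. The whole step comes with a reaction energy that comes to 0.4 kcal/mol between the minima at either end, with the products still together as one complex. And how high is the climb? The computation finds a barrier of 4.8 kcal/mol. The blind guess of 2.5 kcal/mol for the barrier lies 2.3 kcal/mol under the calculated value. A single conformer and arrangement of the partners was followed, and a lower one may exist.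

I write that down and move to the atoms. What about the proton on N7? I read N7-H7 measuring 1.05 Å at the path's reactant end. Next comes N7-H7 measuring 1.34 Å in the transition state. Its new partner shows O8-H7 of length 1.16 Å at the saddle point, and then O8-H7 measuring 0.99 Å at the path's end.

GFN2-xTB yielded the Wiberg bond orders. For H7 I note N7-H7 with a bond order of 0.37 at the saddle and O8-H7 with a bond order of 0.50. For H9 I note N9-H9 with a bond order of 0.75 and H9-O2 with a bond order of 0.15. In the pyridone ring I add O2-C5 with a bond order of 1.42.

I compare the two breaking bonds. N7-H7 in the transition structure, 1.34 Å, is longer than N9-H9, 1.08 Å. I commit to that and take the proton on N9 alone. On N9 I read N9-H9 measuring 1.04 Å at the path's start. Next comes N9-H9 measuring 1.08 Å at the saddle. The guess of 1.13 Å for N9-H9 is 0.05 Å longer than the calculated value.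

One contact remains. Across the gap at O2, the optimised structure shows H9-O2 at 1.56 Å at the saddle point. The guess of 1.45 Å for H9-O2 is 0.11 Å shorter than the calculated value. The potential aims to copy ωB97M-V/def2-TZVPD. The energy of the saddle point was lowered by three tenths of a kcal/mol, a correction fitted to DFT on like steps. Zero-point energy is missing from the electronic energies, while a hydrogen moves in this step. The drawing leaves out a hydrogen bond from a hydrogen on nitrogen of the substrate to a carbonyl oxygen of the substrate, present at all three points.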